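What happens to the atoms in this step, and how high is its barrier in two kinds of calculation?

Look at what sits on or next to the reacting atoms in `C[C:7](/[CH:4]=[C:2](/c1cccc([N+](=O)[O-])c1)[CH:1]=[CH2:6])=[C:8]=O>>C[C:7]1=[CH:4][C:2](c2cccc([N+](=O)[O-])c2)=[CH:1][CH2:6][C:8]1=O`. A methyl group sits on C7, and the neighbouring carbon, C8, carries the oxygen of the ketene unit. C4 bears one hydrogen. C2 bears a phenyl ring with a nitro group meta to the point of attachment. C1 bears one hydrogen, and C6 is a methylene end.

The step drawn here, read from left to right, is a six-electron ring closure of a dienylketene to a cyclohexa-2,4-dienone.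

Now read the reactant along its chain. C8 is double-bonded to C7 and to the oxygen: that is the ketene unit. C7 is singly bonded to C4. C4 and C2 share a double bond, C2 and C1 share a single bond, and C1 and C6 share a double bond. The two ends of this chain of six carbons are C8 and C6, and the reactant has no bond between them.

One bond forms in this step, and none breaks. C8-C6 forms. C8-C7 drops to a single bond. C4-C2 drops to a single bond, and C1-C6 drops to a single bond as well. C7-C4 rises to a double bond, and C2-C1 rises to a double bond.

The product carries a new six-membered carbon ring, with C8 now a ring carbonyl carbon and C6 a ring methylene. The methyl group stays on C7, and the nitro-bearing phenyl ring stays on C2.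

Both barriers are electronic energies in the gas phase, counted from the minimum at the reactant end of the path, on geometries from B3LYP-D3(BJ)/def2-SVP.

The barrier of this step: 6.4 kcal/mol at B3LYP-D3(BJ)/def2-SVP; 7.4 kcal/mol at B3LYP-D3(BJ)/def2-TZVP; the move, +1.0 kcal/mol.

Its class, 44 steps computed alike, has a median of +1.0 kcal/mol for that change, with eight of ten from +0.9 kcal/mol to +1.2 kcal/mol: this step lies inside that span.

In eight of ten or more of these steps the class's median, added to the barrier at B3LYP-D3(BJ)/def2-SVP, gave the barrier at B3LYP-D3(BJ)/def2-TZVP to within 0.2 kcal/mol: on a next step of the class computed alike allow for that much.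

Tried on this step: 7.4 kcal/mol expected, 7.4 kcal/mol found at B3LYP-D3(BJ)/def2-TZVP: off by 0.0 kcal/mol, inside the allowance.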